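`[N-:3]=[N+:2]=[O:1].COC(=O)O[C:4]1=[CH:7]CCCC1`

Five atoms make up the ring in which the bonds change: O1, N2 and N3 from `[N-:3]=[N+:2]=[O:1]`, and C4 and C7 from `COC(=O)O[C:4]1=[CH:7]CCCC1`. The three-atom partner has an oxygen at one end and a nitrogen at the other, with N2 in the middle. The other molecule is a cyclohexene whose double bond, C4-C7, has two different ends: C4 carries the methoxycarbonyloxy group through an oxygen, and C7 carries one hydrogen. The partner can add across that double bond two ways round, and that is the fork.

One way round, the reaction is `[N-:3]=[N+:2]=[O:1].COC(=O)O[C:4]1=[CH:7]CCCC1>>COC(=O)O[C@@:4]12CCCC[C@@H:7]1[N:3]=[N:2][O:1]2`. Here O1-C4 forms and N3-C7 forms, and this is the methoxycarbonyloxy-bearing carbon at oxygen path. The other way round, it is `[N-:3]=[N+:2]=[O:1].COC(=O)O[C:4]1=[CH:7]CCCC1>>COC(=O)O[C@@:4]12CCCC[C@@H:7]1[O:1][N:2]=[N:3]2`. Here O1-C7 forms and N3-C4 forms, and this is the methoxycarbonyloxy-bearing carbon at nitrogen path. On both paths C4-C7 drops to a single bond and O1-N2 drops to a single bond, while N2 stays between O1 and N3 and gets no bond to carbon. The methoxycarbonyloxy group stays as drawn on both sides.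

The products, `COC(=O)O[C@@:4]12CCCC[C@@H:7]1[N:3]=[N:2][O:1]2` and `COC(=O)O[C@@:4]12CCCC[C@@H:7]1[O:1][N:2]=[N:3]2`, keep the six-membered carbon ring and carry a new five-membered ring fused to it. With O1 on C4, that carbon ends up bearing two oxygens, and C7 bears N3. With N3 on C4, that carbon bears one oxygen and one nitrogen, and C7 bears O1. For anyone planning with this alkene, the difference between the two products is where the oxygen of the partner lands.

By bond order is meant the Wiberg bond order in the IAO basis, by charge the IAO charge, at B3LYP-D3(BJ)/def2-SVP. That leaves several open questions. How far have the new bonds come at each transition state? How high is each barrier? How much energy does each product give back? How evenly do the two new bonds come along on each path, and where does the charge sit?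

Start with the oxygen on C4. On average the two forming bonds stand at 39% of their change in bond order at the transition state of the methoxycarbonyloxy-bearing carbon at oxygen path, and the transition state of the methoxycarbonyloxy-bearing carbon at oxygen path is early. Now put the oxygen on C7. On average the two forming bonds stand at 41% of their change in bond order at the transition state of the methoxycarbonyloxy-bearing carbon at nitrogen path, and the transition state of the methoxycarbonyloxy-bearing carbon at nitrogen path is central.

The next question is the height of each barrier. What follows is electronic energy at ωB97M-V/def2-TZVP on geometries from B3LYP-D3(BJ)/def2-SVP in the gas phase, with each barrier counted from the separated molecules, wherever nothing else is named. Both paths start from the same pair of molecules, and the calculation sets them side by side: going from the methoxycarbonyloxy-bearing carbon at nitrogen path to the methoxycarbonyloxy-bearing carbon at oxygen path lowers the barrier in electronic energy above the separated molecules at ωB97M-V/def2-TZVP//B3LYP-D3(BJ)/def2-SVP in the gas phase by 1.4 kcal/mol, from 32.5 kcal/mol to 31.1 kcal/mol. The methoxycarbonyloxy-bearing carbon at oxygen path is favoured over the methoxycarbonyloxy-bearing carbon at nitrogen path, of the paths computed. Turning to the two products, the reaction energy in electronic energy between the separate, relaxed molecules of the two sides at ωB97M-V/def2-TZVP//B3LYP-D3(BJ)/def2-SVP in the gas phase on the methoxycarbonyloxy-bearing carbon at oxygen path, -16.7 kcal/mol, is lower than that on the methoxycarbonyloxy-bearing carbon at nitrogen path, -12.3 kcal/mol. Beside these stands a second pair of barriers: the barrier in electronic energy above the separated molecules at B3LYP-D3(BJ)/def2-SVP in the gas phase on the methoxycarbonyloxy-bearing carbon at nitrogen path, 26.8 kcal/mol, is higher than that on the methoxycarbonyloxy-bearing carbon at oxygen path, 24.9 kcal/mol.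

What sets the two transition states apart? Begin with how evenly the two new bonds have come along. The synchronicity at the transition state of the methoxycarbonyloxy-bearing carbon at oxygen path, 0.76, is smaller than that at the transition state of the methoxycarbonyloxy-bearing carbon at nitrogen path, 0.91. The path with O1-C4 in it can be read bond by bond: at the transition state of the methoxycarbonyloxy-bearing carbon at oxygen path, O1-C4 is less advanced than N3-C7.

Next come the charges, beginning with the two carbons of the double bond. On the path with the oxygen on C4, these carbons carry 0.24 e on C4 at the transition state of the methoxycarbonyloxy-bearing carbon at oxygen path and -0.15 e on C7. The path with the nitrogen on C4 has 0.20 e on C4 at the transition state of the methoxycarbonyloxy-bearing carbon at nitrogen path and -0.09 e on C7. At the nitrogen end of the partner, the charge on N3 at the transition state of the methoxycarbonyloxy-bearing carbon at oxygen path, -0.16 e, is more positive than that at the transition state of the methoxycarbonyloxy-bearing carbon at nitrogen path, -0.20 e. At the oxygen end, the charge on O1 at the transition state of the methoxycarbonyloxy-bearing carbon at nitrogen path, -0.28 e, is more positive than that at the transition state of the methoxycarbonyloxy-bearing carbon at oxygen path, -0.33 e. Does the barrier go along with the charge on O1 at the transition state?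

In this pair the lower barrier in electronic energy above the separated molecules at ωB97M-V/def2-TZVP//B3LYP-D3(BJ)/def2-SVP in the gas phase goes with the more negative charge on O1 at the transition state.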